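The bonds to be made and broken are read from the labels of the drawn reaction, `CC(=O)OC[C:4]([C-:2](S(C)(=O)=O)[N+:1](C)=[CH2:8])=[O:6]>>CC(=O)OC[C:4]1=[C:2](S(C)(=O)=O)[N:1](C)[CH2:8][O:6]1`. The step drawn here, read from left to right, is a ring closure of an acyl azomethine ylide to a 4-oxazoline. C8-O6 is the one new bond, and no bond between labelled atoms is gone on the product side. N1-C8 drops to a single bond, C4-O6 drops to a single bond, and C2-C4 rises to a double bond. The reactant, `[CH2:8]=[N+:1](C)[C-:2]([C:4](=[O:6])COC(C)=O)S(C)(=O)=O`, is an open chain with a formal positive charge on N1 and a formal negative charge on C2. N1 carries a methyl group and is joined to C2 and, by a double bond, to the methylene end C8. C2 carries a methylsulfonyl group and is joined to the carbonyl carbon C4, whose oxygen is O6. The remaining substituent on C4 is a methylene group bearing an acetate ester through its oxygen. The product, `CC(=O)OC[C:4]1=[C:2](S(C)(=O)=O)[N:1](C)[CH2:8][O:6]1`, has no formal charges. Its five-membered ring holds one oxygen, one nitrogen and three carbons. The ring double bond carries the methylsulfonyl group at C2 and the ester-bearing methylene group at C4. O6 links C4 to C8, and C8 carries two hydrogens. The geometries come from B3LYP-D3(BJ)/def2-SVP and stay the same at both levels; the energies are electronic, in the gas phase; reaction energies are differences between the reactant and the product, each at its lowest located minimum. From B3LYP/def2-SVP to B3LYP-D3(BJ)/def2-SVP this step's reaction energy goes from -10.7 kcal/mol to -9.5 kcal/mol; that is a shift of +1.2 kcal/mol. Within the class, over 55 counted steps, the same change of level shifts the reaction energy by +1.0 kcal/mol in the median, by +0.4 kcal/mol to +1.7 kcal/mol in eight of ten; this step, one of those counted, lies inside that span. For a further step of this class, the reaction energy at B3LYP-D3(BJ)/def2-SVP is estimated as the one at B3LYP/def2-SVP plus 1.0 kcal/mol; 0.7 kcal/mol is the margin, that span's farthest reach from its median; the margin tells how well the one level can stand in for the other in this class, not how accurate either is; the margin, 0.7 kcal/mol, is more than half of the median's 1.0 kcal/mol: the rule tells which way the reaction energy shifts rather than by how much. Worked on this step, -10.7 kcal/mol plus 1.0 kcal/mol makes -9.7 kcal/mol; the value computed at B3LYP-D3(BJ)/def2-SVP is -9.5 kcal/mol, 0.2 kcal/mol away, inside the margin; the rule aside, 1.2 kcal/mol separates the value at B3LYP/def2-SVP from the value at B3LYP-D3(BJ)/def2-SVP.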